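Which of all the numbers the calculation offers is really "the barrier" of this step?

Let us start with the drawing, `C[N+:10](=[CH2:5])[CH-:6][C:8](C=O)=[C:1](C)[CH3:4]>>C[N:10]([CH3:5])/[CH:6]=[C:8](/C=O)[C:1](C)=[CH2:4]`, and look at what sits around the reacting atoms. C5 is a methylene end, double-bonded to N10, the formally positive nitrogen, which also carries a methyl group. C6 is the formally negative carbon on the other side of N10, and it is bonded to C8, which bears an aldehyde group. C8 is double-bonded to C1, and C1 carries two methyl groups; one of these, C4, holds H4. The H4-C4 bond breaks and the H4-C5 bond forms. In the same step, C4-C1 rises to a double bond, C1-C8 drops to a single bond, C8-C6 rises to a double bond and N10-C5 drops to a single bond.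

As drawn, from left to right, this step is a [1,6] shift of hydrogen from a methyl group, cis to the dipole on the far carbon of the vinyl group, to the methylene end of a vinyl azomethine ylide, giving an N-methyl-1-aminodiene.

How high is the saddle point on the way? Does its height stay put when we change the kind of energy, the level or the medium?

For this whole answer, unless something else is named, an energy here is an electronic energy at ωB97M-V/def2-TZVP on geometries from B3LYP-D3(BJ)/def2-SVP in the gas phase and a barrier is counted from the reactant at its lowest located minimum. We begin from the bare electronic energy, where the step has a barrier of 4.8 kcal/mol at ωB97M-V/def2-TZVP//B3LYP-D3(BJ)/def2-SVP in the gas phase, in electronic energy, above the reactant at its lowest located minimum. Bringing in the vibrations, the step shows a barrier of 3.1 kcal/mol at ωB97M-V/def2-TZVP//B3LYP-D3(BJ)/def2-SVP in the gas phase, in electronic energy with zero-point energy, above the reactant at its lowest located minimum. Enthalpy comes next, with a barrier of 2.5 kcal/mol at ωB97M-V/def2-TZVP//B3LYP-D3(BJ)/def2-SVP in the gas phase, in enthalpy, above the reactant at its lowest located minimum. The free energy then gives a barrier of 3.4 kcal/mol at ωB97M-V/def2-TZVP//B3LYP-D3(BJ)/def2-SVP in the gas phase, in free energy (harmonic, 1 atm), above the reactant at its lowest located minimum.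

The treatment of low modes after Grimme places the entropy of each vibration between that of a harmonic oscillator and that of a free rotor, the softer vibrations sitting closer to the rotor, while zero-point energy and enthalpy stay harmonic. With it, the step has a barrier of 3.5 kcal/mol at ωB97M-V/def2-TZVP//B3LYP-D3(BJ)/def2-SVP in the gas phase, in free energy (low modes after Grimme, 1 atm), above the reactant at its lowest located minimum. The standard state is the remaining choice. Here the calculation gives a barrier of 3.4 kcal/mol at ωB97M-V/def2-TZVP//B3LYP-D3(BJ)/def2-SVP in the gas phase, in free energy (harmonic, 1 M), above the reactant at its lowest located minimum. Alongside that stands a barrier of 3.5 kcal/mol at ωB97M-V/def2-TZVP//B3LYP-D3(BJ)/def2-SVP in the gas phase, in free energy (low modes after Grimme, 1 M), above the reactant at its lowest located minimum.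

Now let the structures stay as they are and change the method: on the geometries optimised at B3LYP-D3(BJ)/def2-SVP, the saddle point's and those of the minima on both sides, the barrier in electronic energy above the reactant at its lowest located minimum in the gas phase comes to 2.3 kcal/mol at B3LYP-D3(BJ)/def2-SVP, 4.6 kcal/mol at M06-2X/def2-TZVP, 2.5 kcal/mol at PBE0-D3(BJ)/def2-TZVP and 4.8 kcal/mol at ωB97M-V/def2-TZVP. Read those values against the level that produced the geometries. With B3LYP-D3(BJ)/def2-SVP as the reference, M06-2X/def2-TZVP//B3LYP-D3(BJ)/def2-SVP gives a barrier, counted from the reactant at its lowest located minimum, that is 2.3 kcal/mol higher, in electronic energy in the gas phase. In the same comparison, with B3LYP-D3(BJ)/def2-SVP as the reference, PBE0-D3(BJ)/def2-TZVP//B3LYP-D3(BJ)/def2-SVP moves the barrier, counted from the reactant at its lowest located minimum, by no more than 0.2 kcal/mol, in electronic energy in the gas phase: the two values count as about the same.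

Last comes the medium, for which the calculation holds four continuum settings. Going from the gas phase to a conductor-like polarizable continuum model of acetonitrile at B3LYP-D3(BJ)/def2-SVP, in electronic energy, moves the barrier, counted from the reactant at its lowest located minimum, by 0.2 kcal/mol: the two values count as about the same. Next, going from the gas phase to the SMD (solvation model based on density) continuum model of acetonitrile at B3LYP-D3(BJ)/def2-SVP, in electronic energy, moves the barrier, counted from the reactant at its lowest located minimum, by 0.1 kcal/mol: the two values count as about the same. Then, going from the gas phase to a conductor-like polarizable continuum model of toluene at B3LYP-D3(BJ)/def2-SVP, in electronic energy, moves the barrier, counted from the reactant at its lowest located minimum, by 0.1 kcal/mol: the two values count as about the same. Finally, going from the gas phase to the SMD (solvation model based on density) continuum model of toluene at B3LYP-D3(BJ)/def2-SVP, in electronic energy, moves the barrier, counted from the reactant at its lowest located minimum, by 0.1 kcal/mol: the two values count as about the same.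

And where does the step lead? The step has a -31.1 kcal/mol reaction energy at ωB97M-V/def2-TZVP//B3LYP-D3(BJ)/def2-SVP in the gas phase, in electronic energy, between the minima at the two ends of the path. The calculation also gives a -27.3 kcal/mol reaction energy at B3LYP-D3(BJ)/def2-SVP in the gas phase, in electronic energy, between the minima at the two ends of the path.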